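The forecaster could see the structures, the bonds that change, the level and the medium; it could see no number of the calculation. The step as drawn is `C[S:6]Cc1ccc(F)cc1.CO[CH2:2][Br:1]>>CO[CH2:2][S@@+:6](C)Cc1ccc(F)cc1.[Br-:1]`. As drawn, from left to right, this step is a bimolecular alkylation of a sulfide by an alkyl halide to a sulfonium salt. Partner A is `C[S:6]Cc1ccc(F)cc1`, which bears S6, and partner B is `CO[CH2:2][Br:1]`, which bears Br1 and C2. S6 carries a methyl group and a benzyl group whose ring bears a fluorine atom. C2 is a methylene carbon between the methoxy oxygen and Br1. S6-C2 forms and C2-Br1 breaks, and S6 ends with a positive formal charge beside a free bromide anion.

The forecaster judged the methoxy group on C2 to be the decisive feature. It reasoned that an oxygen lone pair would donate into C2 as the bond to bromine stretched. The forecaster argued that this donation should lower the barrier and should let C2 tolerate a long bond to bromine while the sulfur was still distant. It thought the soft sulfur well matched to a soft carbon carrying a good leaving group. The forecaster reasoned that the entropy lost in bringing two molecules together would still have to be counted in the free-energy barrier. It expected C2-Br1 to be stretched well beyond its normal length, and it expected S6-C2 to be still long. The forecaster reasoned that making and breaking should have come equally far and that the step should be roughly thermoneutral. It concluded that the transition state should be central.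

For the energies that follow, the level is ωB97M-V/def2-TZVP//B3LYP-D3(BJ)/ma-def2-SVP (with p functions on hydrogen) in a conductor-like polarizable continuum model of acetonitrile and the energies are given in free energy (harmonic, 1 atm), unless something else is named; a barrier is counted from the separated molecules; the geometries were optimised in that medium too. The calculation gives a barrier of 17.1 kcal/mol in free energy (harmonic, 1 atm) above the separated molecules at ωB97M-V/def2-TZVP//B3LYP-D3(BJ)/ma-def2-SVP (with p functions on hydrogen) in a conductor-like polarizable continuum model of acetonitrile. The blind forecast of 12.0 kcal/mol for the barrier in free energy (harmonic, 1 atm) above the separated molecules at ωB97M-V/def2-TZVP//B3LYP-D3(BJ)/ma-def2-SVP (with p functions on hydrogen) in a conductor-like polarizable continuum model of acetonitrile came out 5.1 kcal/mol too low.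

The saddle point behind that energy has a single imaginary frequency of 163i cm-1. For the bond that forms, the structures show S6-C2 measuring 1.90 Å at the product end of the path and S6-C2 measuring 2.67 Å at the transition state. The forecast of 2.55 Å for S6-C2 came out 0.12 Å too short, which counts as a hit. The bond that breaks starts from C2-Br1 measuring 2.07 Å at the reactant end of the path and reaches C2-Br1 measuring 2.80 Å at the transition state. The forecast of 2.50 Å for C2-Br1 came out 0.30 Å too short.

The two partners can now be taken one at a time. The electronic distortion energy of partner B at B3LYP-D3(BJ)/ma-def2-SVP (with p functions on hydrogen) in a conductor-like polarizable continuum model of acetonitrile, 12.5 kcal/mol, is larger than that of partner A, 0.3 kcal/mol. Set against that comes an electronic interaction energy of -11.3 kcal/mol between the two distorted partners at the transition state at B3LYP-D3(BJ)/ma-def2-SVP (with p functions on hydrogen) in a conductor-like polarizable continuum model of acetonitrile. On the frontier orbitals of the separate partners, the gap from the HOMO of partner B to the LUMO of partner A at B3LYP-D3(BJ)/ma-def2-SVP (with p functions on hydrogen), 6.9 eV, is larger than the gap from the HOMO of partner A to the LUMO of partner B at B3LYP-D3(BJ)/ma-def2-SVP (with p functions on hydrogen), 5.4 eV.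

The electron flow and the progress of the bonds need one definition: by bond order is meant the Wiberg bond order in the IAO basis, by charge the IAO charge, at B3LYP-D3(BJ)/ma-def2-SVP (with p functions on hydrogen). The leaving atom appears as Br1 with a charge of -0.24 e at the reactant end of the path and Br1 with a charge of -0.80 e at the transition state. The attacking atom appears as S6 with a charge of 0.04 e at the reactant end of the path and S6 with a charge of 0.18 e at the transition state. Counted over whole molecules, partner A has given up 0.22 e of charge at the transition state, and partner B has taken up 0.22 e of charge at the transition state.

The saddle point has a bond order of 0.26 for S6-C2 at the transition state and a bond order of 0.24 for C2-Br1. S6-C2 has made 29% of its change in bond order, and C2-Br1 has made 72% of its change in bond order. The pair shows a synchronicity of 0.58 at the transition state. The forecast that making and breaking would have come equally far does not hold: breaking is ahead of making. The two forming and breaking bonds have made 51% of their change in bond order on average at the transition state. As to where the saddle point stands on the path, the blind forecast that the transition state would be central holds: the transition state is central.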